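The reaction as drawn is `O=C[C:4](/[CH:2]=[CH:3]/COC[CH:6]=[CH2:7])=[CH2:9]>>O=C[C:4]1=[CH:2][C@H:3]2COC[C@H:6]2[CH2:7][CH2:9]1`. In the reactant, C4 carries the aldehyde group and a terminal methylene, C9. C4 is also joined to C2, and C2 is double-bonded to C3. C3 carries one end of a chain of methylene, ether oxygen and methylene, and the other end of that chain stands on C6, whose double bond runs to the terminal C7. Two bonds form, C3-C6 and C9-C7. C2-C4 rises to a double bond, while C3-C2, C4-C9 and C6-C7 each drops to a single bond. The product has a six-membered carbon ring fused to a five-membered ring that holds the ether oxygen. The step drawn here, read from left to right, is an intramolecular Diels-Alder reaction. The ring fusion at C3-C6 is cis at the saddle point.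

The forecaster reasoned that an unactivated terminal alkene and a diene carrying an aldehyde group would offer no good donor-acceptor match. It expected a barrier like those of thermal reactions of plain hydrocarbons. It reasoned that the tether would remove the entropic cost but leave the electronic one. The forecaster assumed that reaching the s-cis arrangement from the extended reactant conformer would add a further cost. The forecaster reasoned that exchanging two pi bonds for two sigma bonds would release a great deal of energy. It expected conjugation between the new double bond and the aldehyde group to add stability.

The setting, unless another is named: electronic energy, ωB97M-V/def2-TZVP//B3LYP-D3(BJ)/def2-SVP, the gas phase, with a barrier measured from the reactant at its lowest located minimum. The calculation gives a 22.6 kcal/mol barrier above the reactant at its lowest located minimum, in electronic energy at ωB97M-V/def2-TZVP//B3LYP-D3(BJ)/def2-SVP in the gas phase. The blind forecast of 26.0 kcal/mol for the barrier in electronic energy above the reactant at its lowest located minimum at ωB97M-V/def2-TZVP//B3LYP-D3(BJ)/def2-SVP in the gas phase lies 3.4 kcal/mol over the calculated value.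

Zero-point energy is the vibrational energy that a molecule keeps even at absolute zero. Including this term brings a 23.5 kcal/mol barrier above the reactant at its lowest located minimum, in electronic energy with zero-point energy at ωB97M-V/def2-TZVP//B3LYP-D3(BJ)/def2-SVP in the gas phase. Enthalpy comes next, with a 22.1 kcal/mol barrier above the reactant at its lowest located minimum, in enthalpy at ωB97M-V/def2-TZVP//B3LYP-D3(BJ)/def2-SVP in the gas phase. Free energy then gives a 26.8 kcal/mol barrier above the reactant at its lowest located minimum, in free energy (harmonic, 1 atm) at ωB97M-V/def2-TZVP//B3LYP-D3(BJ)/def2-SVP in the gas phase. The low modes treated after Grimme give a 25.6 kcal/mol barrier above the reactant at its lowest located minimum, in free energy (low modes after Grimme, 1 atm) at ωB97M-V/def2-TZVP//B3LYP-D3(BJ)/def2-SVP in the gas phase.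

The next variable is the level of theory. On the geometries optimised at B3LYP-D3(BJ)/def2-SVP, the saddle point's and those of the minima on both sides, the barrier in electronic energy above the reactant at its lowest located minimum in the gas phase comes to 17.9 kcal/mol at B3LYP-D3(BJ)/def2-SVP, 19.3 kcal/mol at B3LYP-D3(BJ)/def2-TZVP, 16.5 kcal/mol at PBE0-D3(BJ)/def2-TZVP and 22.6 kcal/mol at ωB97M-V/def2-TZVP.

Solvent models come last. For acetonitrile, going from the gas phase to a conductor-like polarizable continuum model of acetonitrile at B3LYP-D3(BJ)/def2-SVP, in electronic energy, lowers the barrier, counted from the reactant at its lowest located minimum, by 1.7 kcal/mol. For toluene, going from the gas phase to a conductor-like polarizable continuum model of toluene at B3LYP-D3(BJ)/def2-SVP, in electronic energy, moves the barrier, counted from the reactant at its lowest located minimum, by 0.9 kcal/mol: the two values count as about the same.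

The step ends at a reaction energy of -42.5 kcal/mol between the minima at the two ends of the path, in electronic energy at ωB97M-V/def2-TZVP//B3LYP-D3(BJ)/def2-SVP in the gas phase. The blind forecast of -40.0 kcal/mol for the reaction energy in electronic energy between the reactant and the product, each at its lowest located minimum at ωB97M-V/def2-TZVP//B3LYP-D3(BJ)/def2-SVP in the gas phase lies 3.8 kcal/mol over the calculated value.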